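Start with what lay on the table for the forecaster: the structures, the bonds that change, the level and the medium. No number from the calculation lay there, and no picture of the saddle point. The reaction as drawn is `CC(C)(C)[C:3]1=[C:4](c2ccncc2)[C:9](=[O:8])[C:2](=[O:5])[O:7]1>>CC(C)(C)[C:3]([C:4](c1ccncc1)=[C:9]=[O:8])=[O:7].[C-:2]#[O+:5]`.

As drawn, from left to right, this step is a loss of carbon monoxide from a furan-2,3-dione to an alpha-oxoketene.

Read the left side first. The ring is five-membered: O7, C2, C9, C4 and C3. C3 carries the tert-butyl group and is double-bonded to C4, which carries the pyridyl ring. C2 and C9 are neighbouring carbonyl carbons, with O5 on C2 and O8 on C9, and O7 links C2 back to C3. On the right side C2 has left with O5 as carbon monoxide, and what stays behind is an open chain with C9 as its ketene carbon. Two bonds break, O7-C2 and C2-C9. Around them, O7-C3 rises to a double bond, C4-C3 drops to a single bond, C9-C4 rises to a double bond and C2-O5 rises to a triple bond.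

From these structures the forecaster reasoned that both bonds to C2 would stretch in one uneven motion. It reasoned that a bond joining two carbonyl carbons would be weak, and that a push of electrons from C4 toward C9 would help it break. The forecaster expected C2-C9 to be clearly the more stretched of the two at the saddle point. The forecaster argued that lone-pair donation from O7 into C2 would keep O7-C2 partly bonded there. It guessed a distance for each of the two bonds along those lines. The forecaster judged that an alpha-oxoketene and carbon monoxide would lie fairly high against the closed dione ring. The forecaster thought that the barrier should be within thermal reach. The forecaster concluded that the transition state would sit in the middle of the path because neither bond would be close to its product separation.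

Now the calculation, and the climb comes first. Unless something else is named, an energy here is an electronic energy at ωB97M-V/def2-TZVP on geometries from B3LYP-D3(BJ)/def2-SVP in the gas phase, and a barrier is counted from the reactant at its lowest located minimum. Keeping the structures of the saddle point and of the minima on both sides as B3LYP-D3(BJ)/def2-SVP gave them, the barrier in electronic energy above the reactant at its lowest located minimum in the gas phase is 34.0 kcal/mol at B3LYP-D3(BJ)/def2-SVP, 33.4 kcal/mol at M06-2X/6-311+G(d,p), 34.8 kcal/mol at M06-2X/def2-TZVP, 39.2 kcal/mol at ωB97X-D/def2-SVP and 33.7 kcal/mol at ωB97M-V/def2-TZVP. The blind forecast of 31.0 kcal/mol for the barrier in electronic energy above the reactant at its lowest located minimum at ωB97M-V/def2-TZVP//B3LYP-D3(BJ)/def2-SVP in the gas phase lies 2.7 kcal/mol under the calculated value.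

For the whole step the calculation has a 16.0 kcal/mol reaction energy in electronic energy between the separate, relaxed molecules of the two sides at ωB97M-V/def2-TZVP//B3LYP-D3(BJ)/def2-SVP in the gas phase. The question of the medium comes next. Going from the gas phase to the SMD (solvation model based on density) continuum model of toluene at B3LYP-D3(BJ)/def2-SVP, in electronic energy, raises the barrier, counted from the reactant at its lowest located minimum, by 3.1 kcal/mol. For the other medium, going from the gas phase to the SMD (solvation model based on density) continuum model of acetonitrile at B3LYP-D3(BJ)/def2-SVP, in electronic energy, raises the barrier, counted from the reactant at its lowest located minimum, by 5.1 kcal/mol.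

Next the ring itself, starting with the carbon-oxygen bond that has to go. The optimised structures have O7-C2 measuring 1.38 Å at the reactant end of the path and O7-C2 measuring 2.12 Å at the transition state. The forecast of 1.80 Å for O7-C2 is 0.32 Å shorter than the calculated value.

The carbon-carbon bond between the two carbonyl groups comes next, and here the computed path has C2-C9 measuring 1.55 Å at the reactant end of the path and C2-C9 measuring 2.17 Å at the transition state. The forecast of 2.05 Å for C2-C9 is 0.12 Å shorter than the calculated value and counts as a hit.

Distances say where the atoms are, and the bonding needs its own measure. Throughout, the charges are IAO charges and the bond orders are of Wiberg's kind, in the IAO basis, at B3LYP-D3(BJ)/def2-SVP. The saddle point carries a bond order of 0.21 for O7-C2 at the transition state and a bond order of 0.29 for C2-C9. Around the ring the same structure has a bond order of 1.64 for O7-C3, a bond order of 1.44 for C9-C4 and a bond order of 1.15 for C4-C3. On the two oxygen-bearing carbons outside that set it has a bond order of 2.41 for C2-O5 and a bond order of 1.98 for C9-O8. The carbon on its way out is the atom to watch for charge, with C2 with a charge of 0.47 e at the reactant end of the path and C2 with a charge of 0.24 e at the transition state.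

How far along is the path at that point? O7-C2 has made 80% of its change in bond order, and C2-C9 has made 67% of its change in bond order. The forecast that C2-C9 would be clearly the more stretched bond does not hold: O7-C2 has lengthened more and is further broken. The two breaking bonds have made 74% of their change in bond order on average. The path runs in one stage. The blind forecast that the transition state would be central does not hold: the saddle point is late.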